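In `[N-:6]=[N+:5]=[O:7].c1cc([C:4]#[CH:3])ccn1>>c1cc(-[c:4]2[o:7][n:5][n:6][cH:3]2)ccn1` the two bonds to make are O7-C4 and N6-C3. As drawn, none has to break. C4-C3 starts as a triple bond and ends inside a new ring of five atoms, and O7-N5 and N5-N6 end in that ring too. O7 goes to C4, the carbon that carries the six-membered nitrogen ring, and N6 goes to C3, the end carbon with its hydrogen.

As drawn, from left to right, this step is a 1,3-dipolar cycloaddition of nitrous oxide to an alkyne.

The saddle point and the minima on both sides were optimised at B3LYP-D3(BJ)/def2-SVP, and every other level below is a single point on those geometries. At that saddle point the reacting atoms form a ring of five atoms.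

A chemist who meets one barrier in a paper has two questions. How high is the barrier at the level of the geometry? And how far does that number differ when these structures are taken to other levels?

Barriers are counted from the separated molecules; unless something else is named they are given in electronic energy, in the gas phase, at B3LYP-D3(BJ)/def2-SVP. On the geometry's own level, the alkyne and nitrous oxide face a barrier of 23.5 kcal/mol in electronic energy above the separated molecules at B3LYP-D3(BJ)/def2-SVP in the gas phase. Making the ring carries a reaction energy of -45.2 kcal/mol in electronic energy between the separate, relaxed molecules of the two sides at B3LYP-D3(BJ)/def2-SVP in the gas phase.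

Start with the level whose name opens like the geometry's own, with another basis set. Here the step has a barrier of 25.6 kcal/mol in electronic energy above the separated molecules at B3LYP/6-31G(d)//B3LYP-D3(BJ)/def2-SVP in the gas phase. The ring product comes out with a reaction energy of -45.6 kcal/mol in electronic energy between the separate, relaxed molecules of the two sides at B3LYP/6-31G(d)//B3LYP-D3(BJ)/def2-SVP in the gas phase. In electronic energy in the gas phase, the change from B3LYP-D3(BJ)/def2-SVP to B3LYP/6-31G(d)//B3LYP-D3(BJ)/def2-SVP raises the barrier, counted from the separated molecules, by 2.1 kcal/mol.

Now keep the basis set of the geometry's level and swap only the functional. What does a second functional make of this saddle point? One such single point yields a barrier of 23.9 kcal/mol in electronic energy above the separated molecules at PBE0-D3(BJ)/def2-SVP//B3LYP-D3(BJ)/def2-SVP in the gas phase. For the ring product it yields a reaction energy of -51.1 kcal/mol in electronic energy between the separate, relaxed molecules of the two sides at PBE0-D3(BJ)/def2-SVP//B3LYP-D3(BJ)/def2-SVP in the gas phase. In electronic energy in the gas phase, the change from B3LYP-D3(BJ)/def2-SVP to PBE0-D3(BJ)/def2-SVP//B3LYP-D3(BJ)/def2-SVP moves the barrier, counted from the separated molecules, by 0.4 kcal/mol, which counts as about the same.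

A third functional on that basis set is the next question. This single point assigns the step a barrier of 28.3 kcal/mol in electronic energy above the separated molecules at ωB97X-D/def2-SVP//B3LYP-D3(BJ)/def2-SVP in the gas phase. The ring product carries a reaction energy of -48.5 kcal/mol in electronic energy between the separate, relaxed molecules of the two sides at ωB97X-D/def2-SVP//B3LYP-D3(BJ)/def2-SVP in the gas phase. In electronic energy in the gas phase, the change from B3LYP-D3(BJ)/def2-SVP to ωB97X-D/def2-SVP//B3LYP-D3(BJ)/def2-SVP raises the barrier, counted from the separated molecules, by 4.8 kcal/mol.

Last comes a level with a new functional and a new basis set at once. The step now has a barrier of 29.4 kcal/mol in electronic energy above the separated molecules at M06-2X/6-311+G(d,p)//B3LYP-D3(BJ)/def2-SVP in the gas phase. For the ring product the calculation has a reaction energy of -44.9 kcal/mol in electronic energy between the separate, relaxed molecules of the two sides at M06-2X/6-311+G(d,p)//B3LYP-D3(BJ)/def2-SVP in the gas phase. In electronic energy in the gas phase, the change from B3LYP-D3(BJ)/def2-SVP to M06-2X/6-311+G(d,p)//B3LYP-D3(BJ)/def2-SVP raises the barrier, counted from the separated molecules, by 5.9 kcal/mol.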